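Let us begin with what is on the board: `O=C(C(F)(F)F)[C:9]#[N+:3][S-:5].CS[CH:7]=[CH2:6]>>CS[C@H:7]1[C:9](C(=O)C(F)(F)F)=[N:3][S:5][CH2:6]1`. C9 carries the trifluoroacetyl group and is triply bonded to N3, which in turn carries S5. N3 bears the formal plus charge and S5 the formal minus. On the other partner, the methylthio group sits on C7, and its neighbour C6 is a bare methylene end. As drawn, C9-C7 forms and S5-C6 forms. The triple bond C9-N3 becomes a double bond, and C7-C6 drops to a single bond. The product is a five-membered ring.

As drawn, from left to right, this step is a 1,3-dipolar cycloaddition of a nitrile sulfide to an alkene.

What might we have said from the structures alone? The forecaster reasoned that the trifluoroacetyl group would pull down the empty orbital of the dipole. It reasoned that the methylthio group would raise the filled orbital of the alkene. The forecaster thought the dipole high in energy and weakly bound. It concluded that the reaction should be fast. On the energy released, the forecaster reasoned that two strong single bonds would replace a weak alkene pi bond and one component of the triple bond. The forecaster expected the conjugation of the imine with the carbonyl to add stabilization. It concluded that the step should run downhill.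

Now we need energies. From here on, what follows is electronic energy at ωB97M-V/def2-TZVP on geometries from B3LYP-D3(BJ)/def2-SVP in the gas phase wherever nothing else is named, with each barrier counted from the separated molecules. For the saddle point, the calculation gives a 9.2 kcal/mol barrier in electronic energy above the separated molecules at ωB97M-V/def2-TZVP//B3LYP-D3(BJ)/def2-SVP in the gas phase. The blind forecast of 12.0 kcal/mol for the barrier in electronic energy above the separated molecules at ωB97M-V/def2-TZVP//B3LYP-D3(BJ)/def2-SVP in the gas phase came out 2.8 kcal/mol too high.

But which energy do we mean when we say barrier? Next in line is a 10.0 kcal/mol barrier in electronic energy with zero-point energy above the separated molecules at ωB97M-V/def2-TZVP//B3LYP-D3(BJ)/def2-SVP in the gas phase. The enthalpy of activation is the heat content of the saddle point minus that of the starting molecules: electronic energy plus zero-point energy plus thermal energy and the pressure-volume term. Here we find a 9.6 kcal/mol barrier in enthalpy above the separated molecules at ωB97M-V/def2-TZVP//B3LYP-D3(BJ)/def2-SVP in the gas phase. Free energy brings a 23.4 kcal/mol barrier in free energy (harmonic, 1 atm) above the separated molecules at ωB97M-V/def2-TZVP//B3LYP-D3(BJ)/def2-SVP in the gas phase. Handling the low modes separately, we write a 23.9 kcal/mol barrier in free energy (low modes after Grimme, 1 atm) above the separated molecules at ωB97M-V/def2-TZVP//B3LYP-D3(BJ)/def2-SVP in the gas phase. A change of standard state leaves us with a 22.0 kcal/mol barrier in free energy (low modes after Grimme, 1 M) above the separated molecules at ωB97M-V/def2-TZVP//B3LYP-D3(BJ)/def2-SVP in the gas phase.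

So far our zero has been the separated molecules. The two partners also form a complex at the reactant end of the path, and that minimum can serve as a zero of its own. Counting from there, we have a 16.4 kcal/mol barrier in electronic energy above the complex of the two partners at ωB97M-V/def2-TZVP//B3LYP-D3(BJ)/def2-SVP in the gas phase. The same zero carries a 17.6 kcal/mol barrier in free energy (low modes after Grimme, 1 M) above the complex of the two partners at ωB97M-V/def2-TZVP//B3LYP-D3(BJ)/def2-SVP in the gas phase.

Where does the step lead? The path ends with a -48.5 kcal/mol reaction energy in electronic energy between the minima at the two ends of the path at ωB97M-V/def2-TZVP//B3LYP-D3(BJ)/def2-SVP in the gas phase. The geometry method gives a -36.4 kcal/mol reaction energy in electronic energy between the minima at the two ends of the path at B3LYP-D3(BJ)/def2-SVP in the gas phase. The relaxed molecules show a -58.0 kcal/mol reaction energy in electronic energy between the separate, relaxed molecules of the two sides at ωB97M-V/def2-TZVP//B3LYP-D3(BJ)/def2-SVP in the gas phase. The blind forecast of -55.0 kcal/mol for the reaction energy in electronic energy between the separate, relaxed molecules of the two sides at ωB97M-V/def2-TZVP//B3LYP-D3(BJ)/def2-SVP in the gas phase came out 3.0 kcal/mol too high.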